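Study note, one step. Reacting atoms first: `COC(OC)/[C:7](C)=[S+:1]/[O-:2].C[C:6]#[C:8]Br>>COC(OC)[C@:7]1(C)[S:1][O:2][C:8](Br)=[C:6]1C`. C7 carries a methyl group and a dimethoxymethyl group and is double-bonded to S1, which bears the positive charge and holds O2 with the negative one. On the other partner, C6 carries a methyl group and C8 carries the bromine.

As drawn, from left to right, this step is a 1,3-dipolar cycloaddition of a sulfine (a thiocarbonyl oxide) to an alkyne.

Two bonds form, C7-C6 and O2-C8, and the product holds a ring of five atoms: C7, S1, O2, C8, C6. C7-S1 drops to a single bond, and C6-C8 is a double bond in the product.

How hard should that be, going by the structures alone? The forecaster reasoned that nothing strongly activated the alkyne. The forecaster judged the methyl group a weak donor and the bromine only mildly withdrawing. An alkyne would also be a poorer partner than an alkene for this dipole, with stiffer frontier orbitals. The approach should pay a noticeable price at C7, which would become a fully substituted stereocentre. All of that should push the barrier up.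

For the whole step, the forecaster reasoned that two pi bonds would give way to two sigma bonds. The strong new carbon-oxygen bond should help, but the weak sulfur-oxygen bond would stay in the ring, and the forecaster expected a clearly downhill step with a moderate gain.

Now the calculation. Unless something else is named, an energy here is an electronic energy at ωB97M-V/def2-TZVP on geometries from B3LYP-D3(BJ)/def2-SVP in the gas phase, and a barrier is counted from the separated molecules.

For the climb to the saddle point, the calculation finds a 26.5 kcal/mol barrier in electronic energy above the separated molecules at ωB97M-V/def2-TZVP//B3LYP-D3(BJ)/def2-SVP in the gas phase. On the height of that climb, the blind forecast of 24.0 kcal/mol for the barrier in electronic energy above the separated molecules at ωB97M-V/def2-TZVP//B3LYP-D3(BJ)/def2-SVP in the gas phase lies 2.5 kcal/mol under the calculated value.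

What does a change of level do, with the structures kept? Keeping the structures of the saddle point and of the minima on both sides as B3LYP-D3(BJ)/def2-SVP gave them, the barrier in electronic energy above the separated molecules in the gas phase is 16.3 kcal/mol at B3LYP-D3(BJ)/def2-SVP, 26.4 kcal/mol at B3LYP/6-31G(d), 23.9 kcal/mol at PBE0-D3(BJ)/def2-TZVP, 29.9 kcal/mol at ωB97X-D/def2-TZVP and 26.5 kcal/mol at ωB97M-V/def2-TZVP.

Shifts against the geometry's own level, one at a time. First, in electronic energy in the gas phase, the change from B3LYP-D3(BJ)/def2-SVP to B3LYP/6-31G(d)//B3LYP-D3(BJ)/def2-SVP raises the barrier, counted from the separated molecules, by 10.1 kcal/mol. Second, in electronic energy in the gas phase, the change from B3LYP-D3(BJ)/def2-SVP to PBE0-D3(BJ)/def2-TZVP//B3LYP-D3(BJ)/def2-SVP raises the barrier, counted from the separated molecules, by 7.6 kcal/mol. Third, in electronic energy in the gas phase, the change from B3LYP-D3(BJ)/def2-SVP to ωB97X-D/def2-TZVP//B3LYP-D3(BJ)/def2-SVP raises the barrier, counted from the separated molecules, by 13.6 kcal/mol.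

Now where the step leads. The path ends with a reaction energy in electronic energy between the minima at the two ends of the path at ωB97M-V/def2-TZVP//B3LYP-D3(BJ)/def2-SVP in the gas phase that comes to -47.0 kcal/mol. The geometry's own level has a reaction energy in electronic energy between the minima at the two ends of the path at B3LYP-D3(BJ)/def2-SVP in the gas phase that comes to -54.4 kcal/mol. The last entry here is a reaction energy in electronic energy between the separate, relaxed molecules of the two sides at ωB97M-V/def2-TZVP//B3LYP-D3(BJ)/def2-SVP in the gas phase that comes to -53.2 kcal/mol. The blind forecast of -32.0 kcal/mol for the reaction energy in electronic energy between the separate, relaxed molecules of the two sides at ωB97M-V/def2-TZVP//B3LYP-D3(BJ)/def2-SVP in the gas phase lies 21.2 kcal/mol over the calculated value.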